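Look first at what sits on the reacting atoms. The azide `Clc1ccccc1[N:3]=[N+:1]=[N-:8]` has its substituted nitrogen, N3, bonded straight to a benzene ring, and the ring carbon next door to that attachment point carries a chlorine. The middle nitrogen, N1, has its two nitrogen neighbours and nothing else, and the terminal nitrogen, N8, has no substituent at all. The alkyne `FC(F)C[C:9]#[CH:4]` has two different ends as well: C4 carries a hydrogen, and C9 carries a difluoroethyl chain, a methylene attached to a carbon with two fluorines and a hydrogen.

The two ends of the azide can meet the two ends of the alkyne in two ways, and each way makes two new bonds. In the substituted carbon at terminal nitrogen path, `Clc1ccccc1[N:3]=[N+:1]=[N-:8].FC(F)C[C:9]#[CH:4]>>FC(F)C[c:9]1[n:8][n:1][n:3](-c2ccccc2Cl)[cH:4]1`, N3-C4 forms and N8-C9 forms. The product is `FC(F)Cc1cn(-c2ccccc2Cl)nn1`, with the aryl ring and the chain on ring atoms that are not joined to each other. In the substituted carbon at substituted nitrogen path, `Clc1ccccc1[N:3]=[N+:1]=[N-:8].FC(F)C[C:9]#[CH:4]>>FC(F)C[c:9]1[n:3](-c2ccccc2Cl)[n:1][n:8][cH:4]1`, N3-C9 forms and N8-C4 forms. The product is `FC(F)Cc1cnnn1-c1ccccc1Cl`, with the aryl ring and the chain on neighbouring ring atoms. Each product is a five-membered ring of three nitrogens and two carbons. The same azide and the same alkyne enter both paths, and the difference lies in which alkyne carbon each azide end picks up.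

From the structures alone, the forecaster thought that the electronic bias would be small. The forecaster argued that the fluorines of the difluoroethyl chain stood too far from the triple bond to polarise the alkyne much, and that the aryl azide would be neither a strong donor nor a strong acceptor. The forecaster reasoned that the chlorine would twist the aryl ring out of the plane of the azide. The forecaster expected that the chain on C9 and the twisted ring would get in each other's way as C9 closed on N3. On the other path the two groups should stand at opposite corners of the forming ring, and the azide should stay flatter and less distorted. The forecaster expected that the substituted carbon at terminal nitrogen path would have the lower barrier.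

Unless something else is named, barriers are counted from the separated molecules and given in electronic energy, in the gas phase, at ωB97M-V/def2-TZVP//B3LYP-D3(BJ)/def2-SVP. The blind forecast that the substituted carbon at terminal nitrogen path would have the lower barrier does not hold: the barrier in electronic energy above the separated molecules at ωB97M-V/def2-TZVP//B3LYP-D3(BJ)/def2-SVP in the gas phase on the substituted carbon at substituted nitrogen path, 17.4 kcal/mol, and that on the substituted carbon at terminal nitrogen path, 17.7 kcal/mol, are about the same. The barrier in electronic energy above the separated molecules at ωB97M-V/def2-TZVP//B3LYP-D3(BJ)/def2-SVP in the gas phase of the substituted carbon at terminal nitrogen path and that of the substituted carbon at substituted nitrogen path lie 0.3 kcal/mol apart, which counts as about the same. The substituted carbon at substituted nitrogen path and the substituted carbon at terminal nitrogen path lie too close to name a winner.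

For the new bonds themselves, by bond order is meant the Wiberg bond order in the IAO basis, at B3LYP-D3(BJ)/def2-SVP. Start with the substituted carbon at terminal nitrogen path, the one that joins the chain-bearing carbon to the bare end of the azide. N3-C4 stands at 22% of its change in bond order at the transition state of the substituted carbon at terminal nitrogen path, and N8-C9 stands at 23% of its change in bond order. At the transition state of the substituted carbon at terminal nitrogen path, N8-C9 and N3-C4 are about equally far along. Turn now to the substituted carbon at substituted nitrogen path, where the chain-bearing carbon meets the nitrogen with the aryl ring. N3-C9 stands at 20% of its change in bond order at the transition state of the substituted carbon at substituted nitrogen path, and N8-C4 stands at 25% of its change in bond order.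

Setting the two paths side by side, the mean share of their change in bond order that the two forming bonds have made at the transition state of the substituted carbon at substituted nitrogen path, 23%, and that at the transition state of the substituted carbon at terminal nitrogen path, 23%, are about the same. The synchronicity at the transition state of the substituted carbon at substituted nitrogen path, 0.90, is smaller than that at the transition state of the substituted carbon at terminal nitrogen path, 0.98. As to position along the path, the transition state is early in both paths. The products come next, and the reaction energy in electronic energy between the separate, relaxed molecules of the two sides at ωB97M-V/def2-TZVP//B3LYP-D3(BJ)/def2-SVP in the gas phase on the substituted carbon at substituted nitrogen path, -74.3 kcal/mol, and that on the substituted carbon at terminal nitrogen path, -75.0 kcal/mol, are about the same. The closing comparison goes back to the barriers, and the barrier in electronic energy above the separated molecules at B3LYP-D3(BJ)/def2-SVP in the gas phase on the substituted carbon at substituted nitrogen path, 12.5 kcal/mol, and that on the substituted carbon at terminal nitrogen path, 12.5 kcal/mol, are about the same.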